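Let us put the step on the board and take our time with it: `Clc1ccccc1[C@@H:8]1[CH:10]=[CH:2][CH2:3][CH:7]=[CH:1]1>>Clc1ccccc1-[c:8]1[cH:10][cH:2][cH:3][cH:7][cH:1]1.[H][H]`. We begin on the left side and read off what sits where. The central ring has six atoms and two double bonds. C8 carries H8 and a phenyl ring with a chlorine at its ortho position. The neighbours of C8 are C10 and C1, and each of them is a carbon of a double bond, C10-C2 on one side and C7-C1 on the other. Across the ring stands C3, which carries H3 and a second hydrogen and no other group. Its neighbours are C2 and C7, so C3 is also flanked by the two double bonds.

Now the right side. The central ring is drawn as an aromatic ring, C8 still holds the chlorophenyl ring, C3 keeps its second hydrogen, and H8 and H3 stand together as one molecule. So H8-C8 breaks, C3-H3 breaks, and H8-H3 forms. We want to follow these bonds by length and by order, and bond orders are Wiberg bond orders in the IAO basis. The ring takes part as well: C8-C10, C8-C1, C2-C3 and C3-C7 gain double-bond character, while C10-C2 and C7-C1 go the other way. The chlorophenyl ring has no bond on our list.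

As drawn, from left to right, this step is a loss of dihydrogen from a cyclohexa-1,4-diene to an arene.

What should happen, going by the structures alone? The forecaster pictured H8 and H3 leaving in a single concerted stage. The forecaster reasoned that the motion would start at the less stabilized carbon C3. It expected C3-H3 to change before H8-H3, and it thought the bond between the two hydrogens would be complete only near the product. The forecaster argued that a strongly exothermic step should have an early transition state. It guessed a number for the barrier, reasoning that two carbon-hydrogen bonds should break at once.

With those thoughts on the board, we turn to the calculation, and from here on energies are given in electronic energy at B3LYP-D3(BJ)/def2-SVP in the gas phase, unless something else is named, and a barrier is counted from the minimum at the reactant end of the path. Let us keep our eyes on the three bonds to the leaving hydrogens, H8-H3, H8-C8 and C3-H3, and read their lengths and orders at a point on the way up. At 26% of the stretch of the path in which the bonds change the electronic energy at B3LYP-D3(BJ)/def2-SVP in the gas phase is 42.9 kcal/mol above the minimum at the reactant end of the path, with H8-H3 at 1.19 Å (bond order 0.24), H8-C8 at 1.40 Å (0.61), C3-H3 at 1.36 Å (0.64).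

Where does the transition state lie? The transition state comes at 35% of the stretch of the path in which the bonds change. We write its height next to it on the board. The climb comes out as a barrier in electronic energy above the minimum at the reactant end of the path at B3LYP-D3(BJ)/def2-SVP in the gas phase that comes to 45.9 kcal/mol. Right beside it stands a barrier in electronic energy above the minimum at the reactant end of the path at ωB97M-V/def2-TZVP//B3LYP-D3(BJ)/def2-SVP in the gas phase that comes to 49.4 kcal/mol. On the height: the blind forecast of 42.0 kcal/mol for the barrier in electronic energy above the minimum at the reactant end of the path at B3LYP-D3(BJ)/def2-SVP in the gas phase was 3.9 kcal/mol too low. Then there is the place of the saddle point along the bond changes. The blind forecast that the transition state would be early does not hold: judged by how far the bond changes have come, the transition state is central.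

Now for the timing, taken one pair of bonds at a time. Do H8-C8 and C3-H3 part one after the other? Along the path H8-C8 and C3-H3 change together. At the saddle point itself, H8-C8 and C3-H3 are about equally far along at the transition state. We can put marks along the path for each bond. H8-C8 reaches half of its change at 35% of the stretch of the path in which the bonds change. C3-H3 reaches half of its change at 36% of that stretch. The mark for the new bond between the hydrogens goes on the same line: H8-H3 reaches half of its change at 40% of that stretch. As for the sequence, the blind forecast that C3-H3 would change before H8-H3 along the path stays open: the calculation does not settle it.

How many stages do we draw on the profile? The forecast that the path would run in one stage holds: the path has a single stage.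

Beyond the top we look at the same three bonds again, with the energy beside them. At 73% of the stretch of the path in which the bonds change the electronic energy at B3LYP-D3(BJ)/def2-SVP in the gas phase is 31.4 kcal/mol above the minimum at the reactant end of the path, with H8-H3 at 0.78 Å (bond order 0.85), H8-C8 at 1.90 Å (0.10), C3-H3 at 1.87 Å (0.10). At 73% of that stretch the path is not yet at its end: the energy there lies 36.4 kcal/mol above the minimum at the product end of the path. The step has a reaction energy in electronic energy between the minima at the two ends of the path at B3LYP-D3(BJ)/def2-SVP in the gas phase that comes to -5.0 kcal/mol.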